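`COC(=O)[CH:5]=[N+:1]=[N-:7].C[C:2](C1CC1)=[S:8]`

Exam question: how far does the barrier of this step differ from level to level when the geometries stay the same?

The ring of five reacting atoms at the saddle point, C5, N1, N7, C2 and S8, is where the bonds change in `COC(=O)[CH:5]=[N+:1]=[N-:7].C[C:2](C1CC1)=[S:8]>>COC(=O)[C@@H:5]1[N:1]=[N:7][C@@:2](C)(C2CC2)[S:8]1`. The step drawn here, read from left to right, is a 1,3-dipolar cycloaddition of a diazo compound to a thiocarbonyl group. In the drawn product, C5-S8 forms and N7-C2 forms. C5-N1 drops to a single bond, and S8-C2 drops to a single bond. The saddle point and the minima on both sides were optimised at B3LYP-D3(BJ)/def2-SVP, and every other level is a single point on those geometries. Two questions are open. What does each other level do to the barrier of this step, and how much does the barrier come to at each of them?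

Throughout, unless something else is named, an energy here is an electronic energy at B3LYP-D3(BJ)/def2-SVP in the gas phase, and a barrier is counted from the separated molecules. The answer opens with the dispersion term alone. At B3LYP-D3(BJ)/def2-SVP, in electronic energy, the D3(BJ) dispersion term lowers the barrier, counted from the separated molecules, by 8.4 kcal/mol. Next comes a level with another basis set. Going from B3LYP-D3(BJ)/def2-SVP to B3LYP/6-31G(d)//B3LYP-D3(BJ)/def2-SVP, in electronic energy in the gas phase, raises the barrier, counted from the separated molecules, by 8.6 kcal/mol (this shift includes the effect of dropping the dispersion correction). A second functional enters now, with two basis sets in turn. Going from B3LYP-D3(BJ)/def2-SVP to M06-2X/6-31G(d)//B3LYP-D3(BJ)/def2-SVP, in electronic energy in the gas phase, raises the barrier, counted from the separated molecules, by 2.6 kcal/mol. Its other basis set is the next case. Going from B3LYP-D3(BJ)/def2-SVP to M06-2X/def2-TZVP//B3LYP-D3(BJ)/def2-SVP, in electronic energy in the gas phase, raises the barrier, counted from the separated molecules, by 6.0 kcal/mol. A third functional closes the series. Going from B3LYP-D3(BJ)/def2-SVP to ωB97X-D/6-311+G(d,p)//B3LYP-D3(BJ)/def2-SVP, in electronic energy in the gas phase, raises the barrier, counted from the separated molecules, by 5.7 kcal/mol.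

The barriers themselves come in the same order. For the geometry's own level, the calculation gives a barrier in electronic energy above the separated molecules at B3LYP-D3(BJ)/def2-SVP in the gas phase that comes to 7.8 kcal/mol. The dispersion-free counterpart on the same basis set has a barrier in electronic energy above the separated molecules at B3LYP/def2-SVP//B3LYP-D3(BJ)/def2-SVP in the gas phase that comes to 16.2 kcal/mol. The next basis set brings a barrier in electronic energy above the separated molecules at B3LYP/6-31G(d)//B3LYP-D3(BJ)/def2-SVP in the gas phase that comes to 16.4 kcal/mol. With the second functional the step has a barrier in electronic energy above the separated molecules at M06-2X/6-31G(d)//B3LYP-D3(BJ)/def2-SVP in the gas phase that comes to 10.4 kcal/mol. Its other basis set yields a barrier in electronic energy above the separated molecules at M06-2X/def2-TZVP//B3LYP-D3(BJ)/def2-SVP in the gas phase that comes to 13.8 kcal/mol. The third functional gives a barrier in electronic energy above the separated molecules at ωB97X-D/6-311+G(d,p)//B3LYP-D3(BJ)/def2-SVP in the gas phase that comes to 13.5 kcal/mol.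

What does the whole step release or cost at each level? Again the geometry's own level opens the list, with a reaction energy of -19.4 kcal/mol in electronic energy between the separate, relaxed molecules of the two sides at B3LYP-D3(BJ)/def2-SVP in the gas phase. Its dispersion-free counterpart has a reaction energy of -10.8 kcal/mol in electronic energy between the separate, relaxed molecules of the two sides at B3LYP/def2-SVP//B3LYP-D3(BJ)/def2-SVP in the gas phase. The next basis set brings a reaction energy of -12.4 kcal/mol in electronic energy between the separate, relaxed molecules of the two sides at B3LYP/6-31G(d)//B3LYP-D3(BJ)/def2-SVP in the gas phase. The second functional gives a reaction energy of -25.9 kcal/mol in electronic energy between the separate, relaxed molecules of the two sides at M06-2X/6-31G(d)//B3LYP-D3(BJ)/def2-SVP in the gas phase. On its other basis set the step has a reaction energy of -20.5 kcal/mol in electronic energy between the separate, relaxed molecules of the two sides at M06-2X/def2-TZVP//B3LYP-D3(BJ)/def2-SVP in the gas phase. The third functional yields a reaction energy of -22.2 kcal/mol in electronic energy between the separate, relaxed molecules of the two sides at ωB97X-D/6-311+G(d,p)//B3LYP-D3(BJ)/def2-SVP in the gas phase.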